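What I look at in a drawing like this is what hangs on the four carbons that are about to react: `[cH:9]1[cH:3][n:1][n:5][cH:10][n:8]1.CO/[CH:7]=[CH:6]/C=O>>CO[C@H:7]1[C@@H:10]2[N:5]=[N:1][C@@H:3]([CH:9]=[N:8]2)[C@@H:6]1C=O`.

As drawn, from left to right, this step is a Diels-Alder reaction of an azine with an alkene.

The azine, `[cH:9]1[cH:3][n:1][n:5][cH:10][n:8]1`, is a six-membered ring of three nitrogens, N1, N5 and N8, and three carbons, C3, C9 and C10, each carbon carrying one hydrogen and nothing else. The alkene, `CO/[CH:7]=[CH:6]/C=O`, has a methoxy group on C7 and an aldehyde group on C6, with one hydrogen on each of these two carbons. On the product side, `CO[C@H:7]1[C@H:10]2[N:8]=[CH:9][C@H:3]([N:1]=[N:5]2)[C@@H:6]1C=O`, the two molecules have become one. Two bonds form. C3-C6 is a new bond, from the azine carbon bonded to N1 and C9 to the carbon with the aldehyde group. C10-C7 is the other new bond, from the azine carbon bonded to N5 and N8 to the carbon with the methoxy group. No bond breaks. C6-C7 drops to a single bond. In the old ring, C3-N1, N5-C10, C10-N8 and C9-C3 each drop to a single bond. N1-N5 rises to a double bond. C9-N8 rises to a double bond. C3 and C10 are now the bridgeheads of a bicycle, tied to each other through three two-atom bridges: N1 and N5, C9 and N8, C6 and C7.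

Each reaction energy is taken between the separate, relaxed molecules of the two sides; the comparison is of electronic energies in the gas phase; only the level of the energy changes: the geometries are those of B3LYP-D3(BJ)/def2-SVP.

At M06-2X/def2-TZVP this step's reaction energy is -3.7 kcal/mol; at ωB97M-V/def2-TZVP it is -7.2 kcal/mol: the reaction energy shifts by -3.5 kcal/mol.

Among the 586 steps counted for this class, the median shift is -3.1 kcal/mol, with eight of ten between -3.7 kcal/mol and -2.6 kcal/mol; this step, one of those counted, lies inside that span.

For a further step in this class, the class's rule gives its reaction energy at ωB97M-V/def2-TZVP as the one at M06-2X/def2-TZVP less 3.1 kcal/mol, allowing 0.6 kcal/mol, as far as that span reaches from the median; what the margin covers is the shift's spread among the counted steps, not the error of either level.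

Applied to this step, the rule turns -3.7 kcal/mol into -6.8 kcal/mol (less 3.1 kcal/mol); the calculation at ωB97M-V/def2-TZVP has -7.2 kcal/mol, a gap of 0.4 kcal/mol, inside the margin.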